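The bonds at stake in `C[Si](C)(C)[C:9]1=[CH:3][C@@:5]2(C)[N:10]=[N:11][C@@H:4]1[N:6]=[N:7]2>>C[Si](C)(C)[c:9]1[cH:4][n:11][n:10][c:5](C)[cH:3]1.[N:6]#[N:7]` are C5-N7 and N6-C4, and both of them have to break. As drawn, from left to right, this step is a retro-Diels-Alder loss of dinitrogen from the bicyclic adduct of an azine and an alkyne.

Start with the drawing. It is a bicycle with two bridgehead carbons: C4 carries a hydrogen and C5 carries a methyl group. Three two-atom bridges link them: N6 and N7, N10 and N11, and C3 and C9, with the trimethylsilyl group on C9. Each bridge holds a double bond. With C5-N7 and N6-C4 broken, N6 and N7 leave as dinitrogen, and N7-N6 rises to a triple bond. What remains is a six-membered ring of C3, C9, C4, N11, N10 and C5, still bearing the silyl group on C9 and the methyl group on C5. In that ring, C5-N10, C5-C3, C4-N11 and C4-C9 gain double-bond character.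

Anyone planning to make this bicycle has two plain questions. How high is the barrier to pushing out N6 and N7? And how much does that figure differ from one level of theory to the next?

The saddle point and the minima on both sides were optimised at B3LYP-D3(BJ)/def2-SVP in gas phase, and every other level here is a single point on those geometries. What follows is electronic energy at B3LYP-D3(BJ)/def2-SVP in the gas phase wherever nothing else is named, with each barrier counted from the reactant at its lowest located minimum.

Start with the level that keeps the basis set and leaves the added term out of its name. Going from B3LYP-D3(BJ)/def2-SVP to B3LYP/def2-SVP//B3LYP-D3(BJ)/def2-SVP, in electronic energy in the gas phase, moves the barrier, counted from the reactant at its lowest located minimum, by 0.1 kcal/mol, which counts as about the same. The next level keeps the functional and changes the basis set. Going from B3LYP-D3(BJ)/def2-SVP to B3LYP-D3(BJ)/6-31G(d)//B3LYP-D3(BJ)/def2-SVP, in electronic energy in the gas phase, moves the barrier, counted from the reactant at its lowest located minimum, by 0.0 kcal/mol, which counts as about the same. The last level brings another functional and another basis set. Going from B3LYP-D3(BJ)/def2-SVP to ωB97X-D/6-311+G(d,p)//B3LYP-D3(BJ)/def2-SVP, in electronic energy in the gas phase, raises the barrier, counted from the reactant at its lowest located minimum, by 1.2 kcal/mol.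

What, then, does the barrier itself come to at each level? On the geometries optimised at B3LYP-D3(BJ)/def2-SVP, the saddle point's and those of the minima on both sides, the barrier in electronic energy above the reactant at its lowest located minimum in the gas phase comes to 1.3 kcal/mol at B3LYP-D3(BJ)/def2-SVP, 1.2 kcal/mol at B3LYP/def2-SVP, 1.3 kcal/mol at B3LYP-D3(BJ)/6-31G(d) and 2.5 kcal/mol at ωB97X-D/6-311+G(d,p).

Now the far end of the path, where the substituted ring and dinitrogen stand apart from each other. What energy separates the two sides of the equation? The calculation arrives at a reaction energy of -56.2 kcal/mol in electronic energy between the separate, relaxed molecules of the two sides at B3LYP-D3(BJ)/def2-SVP in the gas phase. Next in the same order comes a reaction energy of -61.4 kcal/mol in electronic energy between the separate, relaxed molecules of the two sides at B3LYP/def2-SVP//B3LYP-D3(BJ)/def2-SVP in the gas phase. Then there is a reaction energy of -54.1 kcal/mol in electronic energy between the separate, relaxed molecules of the two sides at B3LYP-D3(BJ)/6-31G(d)//B3LYP-D3(BJ)/def2-SVP in the gas phase. The list closes with a reaction energy of -57.8 kcal/mol in electronic energy between the separate, relaxed molecules of the two sides at ωB97X-D/6-311+G(d,p)//B3LYP-D3(BJ)/def2-SVP in the gas phase.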